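`C[C:6](C)=[N:4]/[CH:9]=[C:5](/C)N`

Two methyl groups sit on C6, and C5 carries a methyl group and an amino group, in the step `C[C:6](C)=[N:4]/[CH:9]=[C:5](/C)N>>C[C:6]1(C)[N:4]=[CH:9][C:5]1(C)N`. A class here gathers steps in which the same bonds change; in this step a carbon-carbon bond forms, a carbon-nitrogen single bond becomes a double bond, a carbon-carbon double bond becomes a single bond and a carbon-nitrogen double bond becomes a single bond; its fellow members are steps that start from one molecule, from a public data set, recomputed here. For the class it counts which bonds change and which of them share an atom, nothing else in the molecule; no member has more than 10 non-hydrogen atoms. The reactant is an open chain whose reacting core runs through four atoms: C6 is doubly bonded to N4, N4 singly to C9, and C9 doubly to C5. C9 carries one hydrogen, N4 carries no group beyond its two neighbours in the chain, and the amino group on C5 has two hydrogens on its nitrogen. C5 and C6 are the two ends of this core, and the C5-C6 bond forms between them. C5-C9 drops to a single bond, C9-N4 rises to a double bond, and C6-N4 drops to a single bond. At the saddle point the reacting atoms form a ring of four atoms. The product holds a new ring of three carbons and one nitrogen, in which C5 and C6 each bear four bonds to non-hydrogen atoms, C9 bears one hydrogen, and N4 bears no substituent. Counted from the minimum at the reactant end of the path: electronic energies, gas phase, geometries from B3LYP-D3(BJ)/def2-SVP throughout. 52.1 kcal/mol at B3LYP/def2-SVP, 50.7 kcal/mol at B3LYP-D3(BJ)/def2-SVP: this step's barrier moves by -1.4 kcal/mol between the two. Among the 289 steps of its class computed alike the median move is -0.3 kcal/mol; between -0.8 kcal/mol and +0.1 kcal/mol lie eight of ten: this step lies under the lower end of that span. A small median move, -0.3 kcal/mol: the allowance is what to mind; for a next step computed alike expect the barrier at B3LYP-D3(BJ)/def2-SVP within 0.5 kcal/mol of its barrier at B3LYP/def2-SVP plus the class's median: the sum lay that near in eight of ten or more of the steps counted. Taken as it is, this step's barrier at B3LYP/def2-SVP misses the one at B3LYP-D3(BJ)/def2-SVP by 1.4 kcal/mol; with the median added the sum reads 51.8 kcal/mol and misses by 1.1 kcal/mol: outside the allowance. This step is itself among the 289 steps counted.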